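Question: which bonds change in this step, how far along its path does the saddle point lie, and where does that place the step among others of its class?

At the reactant end of the path, before any bond has started to change, two separate molecules are present. One is difluorocarbene, `F[C:6]F`: its carbon, C6, carries two fluorine atoms and has no other bond. The other is methylenecyclopentane, `C1CC[C:4](=[CH2:7])C1`: a five-membered ring of carbon atoms, with a double bond running out of the ring from C4 to the terminal methylene carbon C7. The whole step reads `F[C:6]F.C1CC[C:4](=[CH2:7])C1>>F[C:6]1(F)[CH2:7][C:4]12CCCC2`. As drawn, from left to right, this step is an addition of a singlet carbene to an alkene (cyclopropanation).

The answer starts with the substitution at the three atoms that change their bonding. C6 bears its two fluorine atoms and nothing else. C7 is joined to C4 by the double bond and bears two hydrogen atoms. C4 bears no hydrogen: apart from the double bond, its two remaining bonds go to the two methylene groups next to it in the five-membered ring. The two ends of the double bond are therefore unlike as drawn, with two hydrogen atoms on C7 and two ring carbons on C4.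

Now compare the two sides of the drawing atom by atom. Two bonds form, and both end at C6: C6-C7 forms and C6-C4 forms. C7-C4 drops to a single bond, and the two atoms stay joined. No atom loses a neighbour in this step. C6 goes from two neighbours to four: its two fluorine atoms, C7 and C4. C7 keeps its two hydrogen atoms and C4 keeps its two ring neighbours, and each of these two carbons takes on C6 as one new neighbour.

The product is `F[C:6]1(F)[CH2:7][C:4]12CCCC2`. It holds a three-membered ring made of C6, C7 and C4, and it still holds the five-membered ring of the alkene. C4 belongs to both rings, so the product is a spiro compound with C4 as the shared atom, bonded to four carbons. The four methylene groups of the five-membered ring keep their bonds as drawn, and the two fluorine atoms remain on C6.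

Counted from the complex of the two partners, the energies are electronic, at B3LYP-D3(BJ)/def2-SVP in the gas phase; how far a bond has come is measured by the share made of its change in Wiberg bond order from end to end of the path. This step's barrier is 2.8 kcal/mol and its reaction energy -50.0 kcal/mol. The saddle point has C6-C7 at 1.99 Å (bond order 0.45) and C6-C4 at 2.59 Å (bond order 0.30). 35%: so far, on the mean, the two forming bonds have come at the saddle point; over 40 steps of the class, computed alike, the median is 34%, and the middle eight tenths run from 24% to 38%: this step lies inside that span. Up to a reaction energy of -47.4 kcal/mol, their median, these steps make up the more downhill half, with saddle points at a median of 36%; the other half at 32%: 4 points apart, the more downhill half the further along, but step by step the tie runs the other way (a correlation of +0.31 between reaction energy and progress): in this class the two halves do not part clearly; this step is of the more downhill half. Three classes computed alike, in the order of their median reaction energies, each with that median and with the median of how far the bonds have come at its saddle points: this step's class, 40 steps: -47.4 kcal/mol, 34%; a 1,3-dipolar cycloaddition of a nitrile oxide to an alkene, 1,493 steps: -34.6 kcal/mol, 26%; a 1,3-borotropic shift of an allylboron compound, 155 steps: +4.5 kcal/mol, 54%. In this step's class the bonds have come within 10 points of the class's median in eight of ten or more of the steps: so much to allow for on a next step of the class. At the more reliable ωB97M-V/def2-TZVP the median reaction energy for the 1,3-dipolar cycloaddition of a nitrile oxide to an alkene would be about -45 kcal/mol in place of -34.6 kcal/mol.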